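`Fc1cccc([C@H:6]([O:4][CH:2]=[CH2:8])[CH:1]=[CH2:9])c1`

The ring of atoms in which the bonds change counts six at the saddle point, C6, O4, C2, C8, C9 and C1, and has the shape of a chair; the reaction that passes through it is `Fc1cccc([C@H:6]([O:4][CH:2]=[CH2:8])[CH:1]=[CH2:9])c1>>Fc1cccc(/[CH:6]=[CH:1]/[CH2:9][CH2:8][CH:2]=[O:4])c1`. The left side of this equation repays a reading atom by atom. C6 is a stereocentre and carries a hydrogen, O4, C1 and an aryl group whose fluorine stands meta to C6. O4 joins C6 to C2, and C2 is the inner carbon of a vinyl group with C8 as its methylene end. C1 is the inner carbon of a second vinyl group, with C9 as its methylene end. The reactant is thus an allyl vinyl ether. Its six reacting atoms lie along an open chain, C8, C2, O4, C6, C1, C9, with a double bond at each end and the oxygen inside, and no bond joins C8 to C9.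

On the right side, the carbon chain runs C6, C1, C9, C8, C2, and O4 stands at its end as the aldehyde oxygen. C8 and C9 are now two methylene groups in a row, and C6 and C1 share a double bond drawn trans, with the aryl group still on C6. The changes can now be read along the reacting atoms: C8-C2 drops to a single bond, C2-O4 rises to a double bond, O4-C6 breaks, C6-C1 rises to a double bond, C1-C9 drops to a single bond, and C8-C9 forms. No hydrogen passes from one atom to another, the aryl ring stays outside these changes, and neither side bears a formal charge. The drawn structures establish this bookkeeping of bonds in the present case; the height of the barrier takes a calculation.

Energies are electronic, at B3LYP-D3(BJ)/def2-SVP; the barrier is counted from the minimum at the reactant end of the path; each number in a solvent rests on single points at the gas-phase geometries and is set against the gas phase; 0.5 kcal/mol or less counts as about the same. The calculation gives the path over the chair saddle point a barrier of 22.8 kcal/mol in the gas phase. For acetonitrile, the conductor-like model lowers the barrier by 1.9 kcal/mol; SMD lowers it by 1.9 kcal/mol. For toluene, the conductor-like model lowers the barrier by 1.0 kcal/mol; SMD lowers it by 1.2 kcal/mol. In the conductor-like model the barrier comes out 0.9 kcal/mol lower in acetonitrile than in toluene. Charges are IAO charges. The labelled atoms are, as drawn, the vinyl carbons C2 and C8, the oxygen O4, the benzylic carbon C6 and the vinyl carbons C1 and C9, and at them C8-C9 forms, O4-C6 breaks, C2-O4 and C6-C1 rise to double bonds, and C8-C2 and C1-C9 drop to single bonds. At the transition state the labelled atoms bear about as much charge, signs aside, as at the reactant end of the path. In every 100 steps computed alike whose labelled atoms bear about as much charge, signs aside, at the transition state, acetonitrile in the conductor-like model lowers the barrier in 48, raises it in 17 and leaves it about the same in 35: this step belongs to the 48 with the lower barrier; in SMD acetonitrile lowers this step's barrier.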